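`CC(=O)OC[N+:3](=[CH2:10])[C-:9](C)[CH:1]=[C:5](C)[CH3:8]`

At the reactant end of the path, H8 is bonded to C8, and the change to come is written in this reaction: `CC(=O)OC[N+:3](=[CH2:10])[C-:9](C)[CH:1]=[C:5](C)[CH3:8]>>CC(=O)OC[N:3]([CH3:10])/[C:9](C)=[CH:1]\[C:5](C)=[CH2:8]`. The step drawn here, read from left to right, is a [1,6] shift of hydrogen from a methyl group, cis to the dipole on the far carbon of the vinyl group, to the methylene end of a vinyl azomethine ylide, giving an N-methyl-1-aminodiene.

Read the left side atom by atom. N3 bears the positive formal charge and holds three carbons: C10, drawn double to it; C9; and a carbon that leads to the ester group. C9 bears the negative formal charge, a methyl group and C1. C1 carries one hydrogen and is drawn double to C5. C5 bears a methyl group and C8, and C8 is a methyl carbon with H8 among its three hydrogens. C8, C5, C1, C9, N3 and C10 form a chain of six atoms, with H8 at one end of it.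

On the right side, the former H8 stands on C10, which is now a methyl carbon on N3. The formal charges are gone. C1-C9 and C8-C5 are drawn double, and C5-C1 and N3-C10 are drawn single. So H8-C8 breaks and H8-C10 forms, C8-C5 rises to a double bond, C1-C9 rises to a double bond, C5-C1 drops to a single bond and N3-C10 drops to a single bond.

Energies and bond orders enter from here on. For the energies, unless the sentence names something else, read every energy as electronic energy at B3LYP-D3(BJ)/def2-SVP in the gas phase and every barrier as measured from the minimum at the reactant end of the path. As for the bonds, the bond orders are of Wiberg's kind, in the IAO basis. Where do C8, H8 and C10 stand near the start of the stretch in which the bonds change? 2% of the way along the stretch of the path in which the bonds change, the electronic energy at B3LYP-D3(BJ)/def2-SVP in the gas phase lies 0.6 kcal/mol above the minimum at the reactant end of the path; H8-C10 measures 1.90 Å (bond order 0.12), H8-C8 measures 1.14 Å (0.82).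

Where does the transition state lie? The transition state is reached at 34% of the stretch of the path in which the bonds change.

How high is it? The calculation gives a 1.6 kcal/mol barrier at B3LYP-D3(BJ)/def2-SVP in the gas phase, in electronic energy, above the minimum at the reactant end of the path, and beside it stands a 3.6 kcal/mol barrier at ωB97M-V/def2-TZVP//B3LYP-D3(BJ)/def2-SVP in the gas phase, in electronic energy, above the minimum at the reactant end of the path.

How far have H8-C8 and H8-C10 changed in bond order at that point? At the transition state the two forming and breaking bonds stand, on average, at 26% of their change in bond order; under 40% counts as early and over 60% as late, so it is early; the per cent of the stretch measures something else, the place on the way. The path has a single stage.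

Which carbon holds H8 near the close of the stretch? 97% of the way along the stretch of the path in which the bonds change, the electronic energy at B3LYP-D3(BJ)/def2-SVP in the gas phase lies 21.2 kcal/mol below the minimum at the reactant end of the path; H8-C10 measures 1.10 Å (bond order 0.89), H8-C8 measures 1.93 Å (0.05). From the point at 97% of that stretch the energy has 7.1 kcal/mol yet to fall to the minimum at the product end of the path. The step has a reaction energy of -28.3 kcal/mol at B3LYP-D3(BJ)/def2-SVP in the gas phase, in electronic energy, between the minima at the two ends of the path.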